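`Fc1ccc([C:4]#[N+:3][O-:1])cc1.C[C:6](Cl)=[CH2:2]>>C[C@@:6]1(Cl)[C:4](c2ccc(F)cc2)=[N:3][O:1][CH2:2]1`

`Fc1ccc([C:4]#[N+:3][O-:1])cc1.C[C:6](C)=[CH2:2]>>C[C:6]1(C)[C:4](c2ccc(F)cc2)=[N:3][O:1][CH2:2]1`

The pair shown is made of two reactions of a single class: from left to right as drawn, a 1,3-dipolar cycloaddition of a nitrile oxide to an alkene each time.

The chloro member and the methyl member start from the same nitrile oxide, with a para-fluorophenyl ring on C4, a triple bond from C4 to N3, and O1 on N3; N3 carries a formal plus charge and O1 a formal minus charge. Its partner on the left-hand side of each reaction is a small alkene with a methylene end, C2, double-bonded to C6. On the right-hand side of each stands one molecule, with a five-membered ring running C6, C4, N3, O1, C2 and back to C6. Reading the two sides against each other, the new bonds are C4-C6 and O1-C2. The C6-C2 double bond drops to a single bond. The C4-N3 triple bond is a double bond on the right-hand side, and the formal charges on N3 and O1 are gone. The drawings of the two members differ in one group. C6 bears a methyl group in both alkenes; its second substituent is chlorine in the chloro member and another methyl group in the methyl member. That group sits directly on C6, an atom whose bonds change: on the alkene carbon at the left, and on the ring carbon bonded to C4 and C2 at the right.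

A difference of 1.0 kcal/mol or less is too close to call; above that, the lower reaction energy is the more negative or less positive one; the reaction energies compared are electronic ones, from the single level B3LYP-D3(BJ)/def2-SVP; reactants and products keep their gas-phase structures, and the solvent model is applied to these in a single-point calculation; right-hand side less left-hand side, taken between the separate, relaxed molecules of the two sides: that is either member's reaction energy.

In the gas phase, -41.3 kcal/mol is computed as the reaction energy of the chloro member, -39.2 kcal/mol as that of the methyl member; the two differ by 2.1 kcal/mol, with the chloro member the lower.

The chloro member's reaction energy in a conductor-like polarizable continuum model of toluene amounts to -41.3 kcal/mol, the methyl member's to -39.5 kcal/mol: a difference of 1.8 kcal/mol, and the chloro member lies lower.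

The difference, the methyl member's reaction energy less the chloro member's, is itself a reaction energy: that of a formal exchange, the methyl member's reaction run forwards and the chloro member's run backwards.

The step from the gas phase to the conductor-like model of toluene changes the reaction energy of the chloro member by 0.0 kcal/mol and that of the methyl member by -0.3 kcal/mol; the difference was +2.1 kcal/mol and becomes +1.8 kcal/mol: a change of 0.3 kcal/mol.

The count for this class covers 865 pairs built from 961 reactions: the median shift of a reaction energy is 0.4 kcal/mol in size, the median change of a difference 0.3 kcal/mol; eight in ten differences change by 0.7 kcal/mol or less; of 624 pairs with a lower member in the gas phase, that member is still the lower in the conductor-like model of toluene in 589, the other one in none, and the call is too close in 35; this pair is part of that count.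

For one more pair from the class, take the difference in the conductor-like model of toluene to be its value in the gas phase: within 0.7 kcal/mol of that value eight times out of ten; in 589 of the 624 ranked pairs the lower member stays the same; one reaction energy alone shifts by 0.4 kcal/mol in the median, more than the 0.3 kcal/mol of a difference but short of double; the accuracy of the continuum model is not what these counts test.

For this pair the rule is off by 0.3 kcal/mol, a miss within the 0.7 kcal/mol that covers eight pairs in ten; the ranking is the same both times: the chloro member lies lower in the gas phase and in the conductor-like model of toluene.

How often such an estimate holds was counted on some computed cases of the class; for further cases it may hold less often.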